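Look at the reaction as drawn before anything else: `CCOc1cc[c:4](-[c:3]2[n:9][o:1][c:5](=O)[o:2]2)cc1>>CCOc1cc[c:4]([N:9]=[C:3]=[O:2])cc1.O=[C:5]=[O:1]`. The step drawn here, read from left to right, is a loss of carbon dioxide from a dioxazolone to an isocyanate (the Lossen type).

Which bonds have to be made and broken? One bond forms, C4-N9, and three break: C4-C3, N9-O1 and C5-O2. What do those labels stand on in the reactant, `CCOc1cc[c:4](-[c:3]2[n:9][o:1][c:5](=O)[o:2]2)cc1`? You have two rings there, joined through C4 and C3. The first is a benzene ring, with C4 as one of its ring carbons and an ethoxy group on the ring carbon para to C4. The second is a five-membered ring of C3, N9, O1, C5 and O2.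

How are the atoms arranged in that second ring? C3 stands between N9 and O2, and the benzene ring is its third partner. N9 is bonded to C3 and O1 and carries no other group. C5 stands between O1 and O2 and bears a carbonyl oxygen outside the ring, an atom without a label. None of the atoms in this ring carries a hydrogen.

And what is new on the right-hand side? The new bond C4-N9 puts the benzene ring, still with its ethoxy group, on nitrogen. C3-O2 rises to a double bond, and the chain of N9, C3 and O2 is the isocyanate group of `CCOc1ccc(N=C=O)cc1`. O1-C5 rises to a double bond as well, and C5 now bears O1 and the carbonyl oxygen alone, as `O=C=O`.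

The geometries come from B3LYP-D3(BJ)/def2-SVP; the barriers, electronic energies in the gas phase, count from the reactant at its lowest located minimum. The barrier of this step: 41.6 kcal/mol at B3LYP/def2-SVP; 41.3 kcal/mol at B3LYP-D3(BJ)/def2-SVP; the move, -0.3 kcal/mol. In its class, 132 steps computed alike, the same change comes to -0.3 kcal/mol in the median and to between -0.5 kcal/mol and -0.1 kcal/mol in eight of ten: this step lies inside that span. In eight of ten or more of these steps the class's median, added to the barrier at B3LYP/def2-SVP, gave the barrier at B3LYP-D3(BJ)/def2-SVP to within 0.2 kcal/mol: on a next step of the class computed alike allow for that much. Held against this step: the sum, 41.3 kcal/mol, lies 0.0 kcal/mol from the barrier at B3LYP-D3(BJ)/def2-SVP, 41.3 kcal/mol: inside the allowance.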